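Faced with `[CH2:3]=[N+:5]=[N-:6].C[Si](C)(C)[C:2]#[CH:7]>>C[Si](C)(C)[C:2]1=[CH:7][N:6]=[N:5][CH2:3]1`, the forecaster thought first of the two ends of the diazo unit.

As drawn, from left to right, this step is a 1,3-dipolar cycloaddition of a diazo compound to an alkyne.

Partner A is `[CH2:3]=[N+:5]=[N-:6]`, which bears C3, N5 and N6, and partner B is `[CH:7]#[C:2][Si](C)(C)C`, which bears C2 and C7. Two bonds must form, C3-C2 and N6-C7, and they close a ring of five atoms. The silyl group stands on C2.

What should the two ends do? The forecaster reasoned that C3 would be the nucleophilic end of the dipole. It reasoned that N6 would be the electrophilic end.

How high should the barrier be? The forecaster thought that silicon would stabilise negative charge on C2 and do little for charge on C7. It expected the attack of C3 on C2 to build partial negative character at C7, which would make this orientation the less favoured of the two. The forecaster concluded with one figure for the barrier, counted from the complex of the two partners.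

Which forming bond should be the shorter? The forecaster expected C3-C2 to form ahead of N6-C7 because the carbon end would be the stronger nucleophile and C2 the more electrophilic terminus, though it was probably mistaken about C2, as a silyl group tends to make the far carbon, C7, the more electrophilic one. It expected C3-C2 to be the shorter of the two at the transition state.

Where on the path should that transition state lie? The forecaster reasoned that a strongly exothermic step should have an early transition state, its forming bonds still long against their final single-bond lengths. It expected the partners to stay close to their separate geometries.

How high is the barrier in the calculation? Here the level is ωB97M-V/def2-TZVP//B3LYP-D3(BJ)/def2-SVP in the gas phase, energies are told in electronic energy and a barrier is measured from the complex of the two partners, save where something else is named. The calculation gives a barrier that comes to 19.0 kcal/mol in electronic energy above the complex of the two partners at ωB97M-V/def2-TZVP//B3LYP-D3(BJ)/def2-SVP in the gas phase. The blind forecast of 15.0 kcal/mol for the barrier in electronic energy above the complex of the two partners at ωB97M-V/def2-TZVP//B3LYP-D3(BJ)/def2-SVP in the gas phase was 4.0 kcal/mol too low.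

The step as a whole then carries a reaction energy that comes to -48.4 kcal/mol in electronic energy between the minima at the two ends of the path at ωB97M-V/def2-TZVP//B3LYP-D3(BJ)/def2-SVP in the gas phase.

What do the forming bonds measure? The computed product carries a C3-C2 distance of 1.50 Å at the product end of the path, and the saddle point carries a C3-C2 distance of 2.27 Å at the transition state. The forecast of 2.25 Å for C3-C2 was 0.02 Å too short, which counts as a hit.

On the nitrogen side the computed product carries an N6-C7 distance of 1.43 Å at the product end of the path, and the saddle point carries an N6-C7 distance of 2.26 Å at the transition state. The forecast of 2.42 Å for N6-C7 was 0.16 Å too long.

How far have the bonds come at that point? By bond order is meant the Wiberg bond order in the IAO basis, by charge the IAO charge, at B3LYP-D3(BJ)/def2-SVP. The optimised saddle point has a C3-C2 bond order of 0.31 at the transition state and an N6-C7 bond order of 0.29. Within the partners it has a C3-N5 bond order of 1.33, a C2-C7 bond order of 2.56 and an N5-N6 bond order of 2.28. C3-C2 has covered 30% of the way to its product bond order, and N6-C7 has covered 25% of the way to its product bond order. On average the two forming bonds stand at 28% of their change in bond order, with a synchronicity of 0.91 at the transition state. The path has a single stage. The blind forecast that the transition state would be early holds: the transition state is early.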